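On seeing `CN1C(=O)C1(C)CN` and `C/N=C(/C)C(=O)CN`, the forecaster thought of a ring opening joined to a shift of the aminomethyl group. The drawn structures give the frame for that reading. In the reactant `C[N:9]1[C:4](=O)[C:2]1(C)[CH2:7]N`, N9, C4 and C2 make up a three-membered ring, C4 bears the carbonyl oxygen, and C2 bears a methyl group and the methylene carbon C7, which in turn bears the amino group. In the product `C/[N:9]=[C:2](/C)[C:4](=O)[CH2:7]N` the ring is gone. C4-N9 breaks, C7-C2 breaks, C7-C4 forms, and C2-N9 rises to a double bond. The four reacting atoms C7, C2, N9 and C4 form a ring of four at the transition state.

The forecaster reasoned that opening the small ring and gaining an imine next to a ketone should supply a large driving force. It thought that the migrating carbon was a simple saturated methylene that the amino group should help little, so that the migration itself would be the costly part. The forecaster argued that two bonds would have to loosen before the single new bond could compensate, so the barrier was expected to be paid despite the driving force. The forecaster pictured C7 bridging C2 and C4 roughly evenly, with the ring bond to nitrogen expected to be stretched but not severed. Both the forming and the breaking distance should then lie between bonded and nonbonded values, and the transition state was expected to be central.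

Geometry comes before energy in what the calculation gives. The saddle point shows lengths of 2.09 Å for C7-C2 and 2.38 Å for C4-N9 and 2.39 Å for C7-C4 at the transition state. For the electronic description a convention is needed: by bond order is meant the Wiberg bond order in the IAO basis, by charge the IAO charge, at B3LYP-D3(BJ)/def2-SVP on the data set's geometries. The calculation gives a C7-C2 bond order of 0.35 at the transition state, a C4-N9 bond order of 0.25 and a C7-C4 bond order of 0.20. For the bond that becomes the imine it gives a C2-N9 bond order of 1.40. On the two breaking bonds: the bond order of C4-N9 at the transition state, 0.25, is smaller than that of C7-C2, 0.35. Set against each bond's whole change between reactant and product, C7-C2 has made 65% of its change in bond order at the transition state, and C4-N9 has made 83% of its change in bond order. For the new bond, C7-C4 has made 21% of its change in bond order. As an overall figure, on average the three forming and breaking bonds stand at 56% of their change in bond order. The charges place the polarity of the four-membered array: the calculation gives C4 with a charge of 0.35 e and N9 with a charge of -0.46 e, beside C7 with a charge of -0.16 e and C2 with a charge of 0.09 e.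

The question of height needs its own convention: barriers are counted from the reactant as the data set optimised it on its own; unless something else is named they are given in electronic energy, in the gas phase, at B3LYP-D3/TZVP. The energies are the RGD1 data set's own, at B3LYP-D3/TZVP; the set assigned the saddle point to this reaction with a trained classifier and reports no path followed from it at a DFT level; bond orders and charges are ours, at B3LYP-D3(BJ)/def2-SVP on the data set's geometries. The data set lists this step in the opposite direction: the side told here as the reactant is the one that it lists as the product, and the barrier told here is counted from the data set's own energies of the saddle point and of that side. For the shift as told here the calculation gives a barrier in electronic energy at B3LYP-D3/TZVP in the gas phase (above the reactant as the data set optimised it on its own) that comes to 47.5 kcal/mol. Between the two sides it gives a -15.6 kcal/mol reaction energy in electronic energy at B3LYP-D3/TZVP in the gas phase (between the molecules of the two sides, each as the data set optimised it on its own). For the way back it gives a 63.2 kcal/mol reverse barrier in electronic energy at B3LYP-D3/TZVP in the gas phase (above the product as the data set optimised it on its own).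

The verdicts can now be taken item by item. On the position of the saddle point: the blind forecast that the transition state would be central holds: the saddle point is central. On the ring bond to nitrogen: the blind forecast of 2.05 Å for C4-N9 at the transition state came out 0.33 Å too short. On the new carbon-carbon bond: the forecast of 2.10 Å for C7-C4 came out 0.29 Å too short. On the height: the blind forecast of 36.0 kcal/mol for the barrier in electronic energy at B3LYP-D3/TZVP in the gas phase (above the reactant as the data set optimised it on its own) came out 11.5 kcal/mol too low.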